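`C[C@H:9]1[CH:5]=[C:4](c2ccccc2F)[CH2:1][S:3]1(=O)=O`

A: Read the drawing first. The ring holds S3, C9, C5, C4 and C1. S3 carries two oxygens and is bonded to both C9 and C1, a methyl group sits on C9, and an ortho-fluorophenyl group sits on C4, next to the methylene carbon C1.

B: And the step as drawn?

A: It is `C[C@H:9]1[CH:5]=[C:4](c2ccccc2F)[CH2:1][S:3]1(=O)=O>>C/[CH:9]=[CH:5]/[C:4](c1ccccc1F)=[CH2:1].O=[S:3]=O`.

B: What class is that?

A: As drawn, from left to right, this step is a cheletropic loss of sulfur dioxide from a 3-sulfolene to a diene.

B: Which bonds change?

A: C9-S3 and C1-S3 break. C9-C5 and C4-C1 each rise to a double bond, and C5-C4 drops to a single bond.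

B: What would one expect from the structures alone?

A: The forecaster pictured both carbon-sulfur bonds breaking in one transition state. It reasoned that the methyl group on C9 would slightly weaken C9-S3. It expected the fluorophenyl group to give the transition state some stabilization.

B: And the energy balance?

A: The forecaster reasoned that the two bonds lost would outweigh the one pi bond gained plus conjugation, so an uphill step was expected. The stable closed-shell leaving molecule should keep that climb from being steep.

B: What are the terms of the comparison?

A: The level is ωB97M-V/def2-TZVP//B3LYP-D3(BJ)/def2-SVP in the gas phase and the energies are given in electronic energy, unless something else is named; a barrier is counted from the reactant at its lowest located minimum.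

B: How high is the saddle point?

A: The calculation finds a barrier of 32.6 kcal/mol in electronic energy above the reactant at its lowest located minimum at ωB97M-V/def2-TZVP//B3LYP-D3(BJ)/def2-SVP in the gas phase. The blind forecast of 34.0 kcal/mol for the barrier in electronic energy above the reactant at its lowest located minimum at ωB97M-V/def2-TZVP//B3LYP-D3(BJ)/def2-SVP in the gas phase was 1.4 kcal/mol too high, which counts as a hit.

B: What is the first correction?

A: Then the step has a barrier of 30.5 kcal/mol in electronic energy with zero-point energy above the reactant at its lowest located minimum at ωB97M-V/def2-TZVP//B3LYP-D3(BJ)/def2-SVP in the gas phase.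

B: What comes next?

A: The enthalpy of activation is the enthalpy of the saddle point minus that of the reactant, which adds zero-point and thermal terms to the bare electronic energy. For this step the figure is a barrier of 30.9 kcal/mol in enthalpy above the reactant at its lowest located minimum at ωB97M-V/def2-TZVP//B3LYP-D3(BJ)/def2-SVP in the gas phase.

B: Now free energy.

A: The step shows a barrier of 29.6 kcal/mol in free energy (harmonic, 1 atm) above the reactant at its lowest located minimum at ωB97M-V/def2-TZVP//B3LYP-D3(BJ)/def2-SVP in the gas phase.

B: And the low modes?

A: Their treatment gives a barrier of 29.8 kcal/mol in free energy (low modes after Grimme, 1 atm) above the reactant at its lowest located minimum at ωB97M-V/def2-TZVP//B3LYP-D3(BJ)/def2-SVP in the gas phase.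

B: The standard state?

A: Changing it gives a barrier of 29.6 kcal/mol in free energy (harmonic, 1 M) above the reactant at its lowest located minimum at ωB97M-V/def2-TZVP//B3LYP-D3(BJ)/def2-SVP in the gas phase and a barrier of 29.8 kcal/mol in free energy (low modes after Grimme, 1 M) above the reactant at its lowest located minimum at ωB97M-V/def2-TZVP//B3LYP-D3(BJ)/def2-SVP in the gas phase.

B: Same geometries, other levels?

A: With the saddle point and the minima on both sides kept as optimised at B3LYP-D3(BJ)/def2-SVP, the barrier in electronic energy above the reactant at its lowest located minimum in the gas phase comes to 19.8 kcal/mol at B3LYP-D3(BJ)/def2-SVP, 22.1 kcal/mol at B3LYP-D3(BJ)/6-31G(d), 23.5 kcal/mol at B3LYP-D3(BJ)/def2-TZVP and 32.6 kcal/mol at ωB97M-V/def2-TZVP.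

B: And against the geometry's own level?

A: In electronic energy in the gas phase, the change from B3LYP-D3(BJ)/def2-SVP to B3LYP-D3(BJ)/6-31G(d)//B3LYP-D3(BJ)/def2-SVP raises the barrier, counted from the reactant at its lowest located minimum, by 2.3 kcal/mol. In electronic energy in the gas phase, the change from B3LYP-D3(BJ)/def2-SVP to B3LYP-D3(BJ)/def2-TZVP//B3LYP-D3(BJ)/def2-SVP raises the barrier, counted from the reactant at its lowest located minimum, by 3.7 kcal/mol.

B: Where does the step lead?

A: The path has a reaction energy in electronic energy between the minima at the two ends of the path at B3LYP-D3(BJ)/def2-SVP in the gas phase that comes to 1.7 kcal/mol. It also has a reaction energy in electronic energy between the minima at the two ends of the path at ωB97M-V/def2-TZVP//B3LYP-D3(BJ)/def2-SVP in the gas phase that comes to 14.5 kcal/mol. The step shows a reaction energy in electronic energy between the separate, relaxed molecules of the two sides at ωB97M-V/def2-TZVP//B3LYP-D3(BJ)/def2-SVP in the gas phase that comes to 18.3 kcal/mol. The blind forecast of 12.0 kcal/mol for the reaction energy in electronic energy between the separate, relaxed molecules of the two sides at ωB97M-V/def2-TZVP//B3LYP-D3(BJ)/def2-SVP in the gas phase was 6.3 kcal/mol too low.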